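At the reactant end of the path, before any bond has started to change, the step stands as `CO[C@H:1]1[CH:2]=[C:5](C[Si](C)(C)C)[C:7]1=O>>CO/[CH:1]=[CH:2]\[C:5](C[Si](C)(C)C)=[C:7]=O`. As drawn, from left to right, this step is an electrocyclic ring opening of a cyclobutenone to a vinylketene. The reactant holds a four-membered ring made of carbon atoms alone. Going round that ring, one meets C1, C2, C5 and C7, and C7 closes back onto C1. C1 is the one saturated carbon among them: it carries a hydrogen and a methoxy group, whose oxygen is bonded directly to C1, and the structure is drawn with a defined configuration at this centre. C2 carries a single hydrogen and is joined to C5 by the double bond of the ring. C5 carries a trimethylsilylmethyl group, so a methylene carbon stands on C5 and the silicon, with its three methyl groups, stands on that methylene carbon. C7 is the carbonyl carbon, joined by single bonds to C1 and C5. The carbonyl group therefore lies between the carbon that bears the methoxy group and the carbon that bears the silylmethyl chain.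

Now the changes, read from the two drawn structures. C7-C1 breaks, and this is the one bond lost in the step; no new bond appears between atoms that were apart, so the ring opens to a chain. C2-C1 rises to a double bond. C5-C2 drops to a single bond. C7-C5 rises to a double bond. In the drawn product, C1 keeps its hydrogen and its methoxy group and is now an alkene carbon, so the stereocentre of the reactant is gone. C2 keeps its hydrogen and links the new alkene to C5. C5 keeps the trimethylsilylmethyl group. C7 ends doubly bonded to both C5 and its oxygen, and it carries no other group. The methoxy group thus stands on one end of the chain and the ketene unit at the other, with the silylmethyl chain on the ketene carbon C5. Energies are electronic, at B3LYP-D3(BJ)/def2-SVP in the gas phase, counted from the minimum at the reactant end of the path; how far a bond has come means the share made of its change in Wiberg bond order between the path's two ends. This step's barrier is 32.9 kcal/mol and its reaction energy -3.4 kcal/mol. The saddle point has C7-C1 at 2.13 Å (bond order 0.39). There the breaking bond has come 61% of its way; in its class, 632 steps computed alike, the median is 59% and eight of ten lie between 56% and 63%: this step lies inside that span. Up to a reaction energy of -1.5 kcal/mol, their median, these steps make up the half with the lower reaction energies, with saddle points at a median of 58%; the other half at 60%: in this class the bonds have come less far at the saddle points of the steps with the lower reaction energies; this step is of the half with the lower reaction energies. Its class beside two others computed alike, in the order of their median reaction energies; each gives that median and the median of how far the bonds have come at the saddle points: 158 steps of the kind a 1,3-dipolar cycloaddition of an azimine to an alkyne: -51.5 kcal/mol, 30%; 142 steps of the kind a loss of carbon dioxide from a beta-lactone ([2+2] cycloreversion to an alkene): -14.7 kcal/mol, 59%; this step's own class, 632 steps: -1.5 kcal/mol, 59%. Within 4 points of the median of this step's class: there lie eight of ten or more of its steps, and so much a next step of the class has to allow for; less far the lower that next step's reaction energy.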